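At the reactant end of the path two separate molecules lie side by side, and every bond is still as drawn. The first partner is `C/[N+:5]([CH2-:1])=[CH:2]\[C:7](C)=O`, in which the positively charged N5 carries a methyl group, the anionic methylene carbon C1 and, through a drawn double bond, the carbon C2. C2 in turn bears one hydrogen and the acetyl carbon C7. The second partner is the alkyne `C[C:4]#[C:9]Br`, whose triple bond joins C4, which holds a methyl group, to C9, which holds the bromine atom. The product is `C[N:5]1[CH2:1][C:9](Br)=[C:4](C)[C@H:2]1[C:7](C)=O`, a five-membered ring built from one nitrogen and four carbon atoms.

A comparison of the drawn structures shows what has to happen. C2-C4 forms and C1-C9 forms, two new bonds that tie each end of the three-atom unit C1, N5, C2 to one alkyne carbon. The triple bond C4-C9 is left as the double bond of the ring, with the bromine still on C9 and the methyl group still on C4, and the double bond N5-C2 becomes a single bond. C2 becomes a stereocentre that carries the acetyl group. In the transition state the carbonyl group at C7 is turned s-cis to the reacting double bond N5-C2.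

Several things are left open by the drawings. Where on the path does the transition state lie? How long are the two forming bonds at the top of the energy profile, and what are their bond orders there? How high is the barrier? Does the path hold an intermediate between the two ends?

Two conventions are needed for the answers. For the energies, what follows is electronic energy at B3LYP-D3(BJ)/def2-SVP in the gas phase wherever nothing else is named, with each barrier counted from the complex of the two partners. For the bonds, the bond orders are of Wiberg's kind, in the IAO basis.

The place to look at now is the top of the profile, and there the two gaps between the partners, C2 to C4 and C1 to C9. In the calculation, 25% into the stretch of the path in which the bonds change, the electronic energy at B3LYP-D3(BJ)/def2-SVP in the gas phase stands at 9.3 kcal/mol above the complex of the two partners; C2-C4 is 2.66 Å long (bond order 0.15), C1-C9 is 2.33 Å long (0.24). On the location of the saddle point, the transition state comes at 26% of the stretch of the path in which the bonds change, and judged by how far the bond changes have come, the transition state is early. The climb itself is obtained as a barrier in electronic energy above the complex of the two partners at B3LYP-D3(BJ)/def2-SVP in the gas phase that comes to 9.3 kcal/mol. A single-point energy on the same geometries yields a barrier in electronic energy above the complex of the two partners at ωB97M-V/def2-TZVP//B3LYP-D3(BJ)/def2-SVP in the gas phase that comes to 11.0 kcal/mol.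

Beyond the saddle point the question is how each of the two contacts turns into a bond. For the contact at the methylene end, C1-C9 is half changed at 40% of the stretch of the path in which the bonds change. For the contact at the carbon next to the acetyl group, C2-C4 is half changed at 64% of that stretch. As to an intermediate, the path has a single stage.

What remains to be looked at is a point on the product side, where both lengths can be set against an ordinary carbon-carbon single bond. The computed path shows that 73% into the stretch of the path in which the bonds change, the electronic energy at B3LYP-D3(BJ)/def2-SVP in the gas phase stands at 21.9 kcal/mol below the complex of the two partners; C2-C4 is 2.13 Å long (bond order 0.59), C1-C9 is 1.58 Å long (0.93).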